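How high is the barrier for `Fc1cc(F)cc([C:8]2=[CH:7][C@@H:9]([B:4]3OCCO3)[CH:1]=[CH:2]2)c1>>Fc1cc(F)cc([C:8]2=[CH:2][C@H:1]([B:4]3OCCO3)[CH:9]=[CH:7]2)c1`, and how far does that number differ from one level of theory to another?

Start with the bonds that have to change: B4-C1 forms and B4-C9 breaks. Now look at what B4 is. It is the boron of a five-membered ring that also holds two oxygens and two carbons. On the left of the arrow it is attached to C9, one atom of the five-membered carbon ring C8, C7, C9, C1, C2, and C1 is a direct neighbour of C9 in that ring. C8 carries the aryl ring with its two fluorines. On the left the double bonds of the carbon ring are C8-C7 and C1-C2, and on the right they stand elsewhere. C9-C7 rises to a double bond and C2-C8 rises to a double bond, while C1-C2 drops to a single bond and C8-C7 drops to a single bond.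

The step drawn here, read from left to right, is a [1,5]-sigmatropic shift of a boryl group around a cyclopentadiene ring. The two sides of this step are mirror images of one molecule, which a drawing without stereo marks does not show: the step is degenerate.

The saddle point and the minima on both sides were optimised at B3LYP-D3(BJ)/def2-SVP, and each further level here is a single point on those structures. So there are three things to ask. How high is the barrier at the geometry's own level? What does each further level give for this saddle point? And how far does each of those numbers stand from the first one?

For everything that comes now, the level is B3LYP-D3(BJ)/def2-SVP in the gas phase, the energies are given in electronic energy and a barrier is counted from the reactant at its lowest located minimum, unless something else is named. The passage of B4 from C9 to C1 has a barrier of 13.4 kcal/mol at B3LYP-D3(BJ)/def2-SVP in the gas phase, in electronic energy, above the reactant at its lowest located minimum. The first single point on these structures brings a barrier of 14.0 kcal/mol at B3LYP-D3(BJ)/6-31G(d)//B3LYP-D3(BJ)/def2-SVP in the gas phase, in electronic energy, above the reactant at its lowest located minimum. The next one yields a barrier of 12.1 kcal/mol at M06-2X/6-311+G(d,p)//B3LYP-D3(BJ)/def2-SVP in the gas phase, in electronic energy, above the reactant at its lowest located minimum. Then comes a barrier of 11.2 kcal/mol at M06-2X/6-31G(d)//B3LYP-D3(BJ)/def2-SVP in the gas phase, in electronic energy, above the reactant at its lowest located minimum. After it stands a barrier of 11.3 kcal/mol at PBE0-D3(BJ)/def2-TZVP//B3LYP-D3(BJ)/def2-SVP in the gas phase, in electronic energy, above the reactant at its lowest located minimum. The series closes with a barrier of 14.1 kcal/mol at ωB97X-D/6-311+G(d,p)//B3LYP-D3(BJ)/def2-SVP in the gas phase, in electronic energy, above the reactant at its lowest located minimum.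

Now the two ends of the step, taken through the levels in the same order. The geometry's own level has a 0.0 kcal/mol reaction energy at B3LYP-D3(BJ)/def2-SVP in the gas phase, in electronic energy, between the reactant and the product, each at its lowest located minimum. The first single point has a 0.0 kcal/mol reaction energy at B3LYP-D3(BJ)/6-31G(d)//B3LYP-D3(BJ)/def2-SVP in the gas phase, in electronic energy, between the reactant and the product, each at its lowest located minimum. Next in the series is a -0.1 kcal/mol reaction energy at M06-2X/6-311+G(d,p)//B3LYP-D3(BJ)/def2-SVP in the gas phase, in electronic energy, between the reactant and the product, each at its lowest located minimum. Then comes a -0.1 kcal/mol reaction energy at M06-2X/6-31G(d)//B3LYP-D3(BJ)/def2-SVP in the gas phase, in electronic energy, between the reactant and the product, each at its lowest located minimum. After it stands a -0.1 kcal/mol reaction energy at PBE0-D3(BJ)/def2-TZVP//B3LYP-D3(BJ)/def2-SVP in the gas phase, in electronic energy, between the reactant and the product, each at its lowest located minimum. The series closes with a -0.1 kcal/mol reaction energy at ωB97X-D/6-311+G(d,p)//B3LYP-D3(BJ)/def2-SVP in the gas phase, in electronic energy, between the reactant and the product, each at its lowest located minimum.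

That leaves the third question, and we go through the single points once more, one at a time. For the first of them, with B3LYP-D3(BJ)/def2-SVP as the reference, B3LYP-D3(BJ)/6-31G(d)//B3LYP-D3(BJ)/def2-SVP moves the barrier, counted from the reactant at its lowest located minimum, by no more than 0.6 kcal/mol, in electronic energy in the gas phase: the two values count as about the same. For the second, with B3LYP-D3(BJ)/def2-SVP as the reference, M06-2X/6-311+G(d,p)//B3LYP-D3(BJ)/def2-SVP gives a barrier, counted from the reactant at its lowest located minimum, that is 1.3 kcal/mol lower, in electronic energy in the gas phase. For the third, with B3LYP-D3(BJ)/def2-SVP as the reference, M06-2X/6-31G(d)//B3LYP-D3(BJ)/def2-SVP gives a barrier, counted from the reactant at its lowest located minimum, that is 2.2 kcal/mol lower, in electronic energy in the gas phase. For the fourth, with B3LYP-D3(BJ)/def2-SVP as the reference, PBE0-D3(BJ)/def2-TZVP//B3LYP-D3(BJ)/def2-SVP gives a barrier, counted from the reactant at its lowest located minimum, that is 2.1 kcal/mol lower, in electronic energy in the gas phase. For the fifth, with B3LYP-D3(BJ)/def2-SVP as the reference, ωB97X-D/6-311+G(d,p)//B3LYP-D3(BJ)/def2-SVP moves the barrier, counted from the reactant at its lowest located minimum, by no more than 0.7 kcal/mol, in electronic energy in the gas phase: the two values count as about the same.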